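Take the bonds to be made and broken in `C/[C:2](C1OCCO1)=[S+:6]\[O-:1].FC(F)(F)[CH:8]=[CH2:5]>>C[C@@:2]1(C2OCCO2)[S:6][O:1][CH2:5][C@@H:8]1C(F)(F)F`. Two bonds form, C2-C8 and O1-C5. No bond breaks outright: C2-S6 drops to a single bond, and C8-C5 drops to a single bond.

Now read the left-hand side, atom by atom. What is C2? It carries a methyl group and a dioxolane ring, which is a ring of five atoms with two oxygens, and it is double-bonded to S6. S6 bears a formal positive charge and is bonded to O1, which bears a formal negative charge. You therefore have a three-atom unit, the chain C2, S6, O1, with a charged pair at its sulfur and oxygen.

And the other reactant? It is a two-atom unit. C8 carries the trifluoromethyl group and one hydrogen, C5 is the methylene end, and a double bond joins them.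

How do the two units meet? Read the right-hand side: `C[C@@:2]1(C2OCCO2)[S:6][O:1][CH2:5][C@@H:8]1C(F)(F)F`. You see C2 bonded to C8 and O1 bonded to C5. The trifluoromethyl group therefore stands on the ring carbon next to C2, and the methylene end stands next to O1. S6 and O1 carry no formal charge as drawn, and S6 now has two single bonds, one to C2 and one to O1. S6-O1 is drawn as a single bond on both sides. The methyl group and the dioxolane ring stay as drawn, and both C2 and C8 appear as stereocentres in the product.

What shape does the transition state have? At the saddle point the reacting atoms form a ring of five atoms, and the shape is endo. Both new bonds belong to this same step.

Each number in a solvent rests on single points at the gas-phase geometries, in electronic energy at B3LYP-D3(BJ)/def2-SVP, and is set against the gas phase; the barrier is counted from the complex of the two partners; up to 0.5 kcal/mol counts as about the same. For this step the calculation finds a barrier of 19.9 kcal/mol in the gas phase. The conductor-like model raises the barrier by 0.1 kcal/mol in acetonitrile and leaves it unchanged to the tenth of a kcal/mol in toluene: both count as about the same as in the gas phase. SMD lowers the barrier by 0.4 kcal/mol in acetonitrile and lowers it by 0.1 kcal/mol in toluene: both count as about the same as in the gas phase. The conductor-like model and SMD lie within 0.5 kcal/mol of each other in the barrier, for each solvent. The charges are IAO charges. The labelled atoms are C2, S6 and O1 of the sulfur-bearing reactant and C8 and C5 of the fluorinated reactant, and at them C2-C8 and O1-C5 form and C2-S6 and C8-C5 each drop to a single bond. The labelled atoms bear 0.48 e less charge, whatever its sign, at the transition state than at the reactant end of the path. In every 100 steps computed alike whose labelled atoms bear over 0.10 e less charge, signs aside, at the transition state, acetonitrile in the conductor-like model lowers the barrier in 31, raises it in 34 and leaves it about the same in 35: this step belongs to the 35 with about the same barrier; in SMD acetonitrile leaves this step's barrier about the same. A basis as small as def2-SVP describes oxidised sulfur poorly. B3LYP-D3(BJ)/def2-SVP puts this step's gas-phase barrier too low: on the same geometries ωB97M-V/def2-TZVP gives 27.9 kcal/mol.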